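`CC(C)Oc1ccc(-[n:1]2[n:6][n:7][c:5](C)[n:2]2)cc1`

Two bonds have to be broken, C5-N7 and N1-N6, and two have to be built up, C5-N2 and N6-N7, in this reaction: `CC(C)Oc1ccc(-[n:1]2[n:6][n:7][c:5](C)[n:2]2)cc1>>CC(C)Oc1ccc([N-:1][N+:2]#[C:5]C)cc1.[N:7]#[N:6]`. As drawn, from left to right, this step is a loss of dinitrogen from a 2,5-disubstituted tetrazole to a nitrile imine.

Take the starting material atom by atom. The reactant `C[c:5]1[n:7][n:6][n:1](-c2ccc(OC(C)C)cc2)[n:2]1` holds a five-membered ring of four nitrogens and one carbon. Going round it by the labels, N1 is bonded to N6, N6 to N7, N7 to C5, C5 to N2, and N2 back to N1. Two of these ring atoms carry substituents. N1 carries a phenyl ring, and that phenyl ring has an isopropoxy group para to the carbon attached to N1. C5 carries a methyl group. N2, N6 and N7 carry nothing beyond their ring neighbours. N2 stands between the two substituted atoms, bonded to both N1 and C5. The reactant as drawn has no formal charge.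

Now cut the ring. C5-N7 breaks and N1-N6 breaks. The pair N6 and N7 comes out of the ring as a unit and leaves as dinitrogen, `[N:7]#[N:6]`, in which N6-N7 is drawn as a triple bond. The other three ring atoms stay behind as an open chain, running from N1 through N2 to C5, in the nitrile imine `C[C:5]#[N+:2][N-:1]c1ccc(OC(C)C)cc1`. In that product C5-N2 is drawn as a triple bond, and the methyl group is still on C5. The phenyl ring is still on N1, with its isopropoxy group in the same place. As drawn, N2 has a formal positive charge and N1 a formal negative charge, so these charges sit on neighbouring atoms and the product is neutral overall. No bond forms between atoms that were apart in the reactant: each of the two built-up bonds joins a pair of atoms already bonded in the ring. No bond of the methyl group or the isopropoxy group breaks. Every atom of the reactant is found again in one of the two products.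

At B3LYP-D3(BJ)/def2-SVP in the gas phase: electronic energies, counted from the minimum at the reactant end of the path; a bond's progress is the share made of its change in Wiberg bond order between the path's two ends. 40.1 kcal/mol up to the saddle point, +20.5 kcal/mol from end to end of the path. The saddle point has C5-N7 at 1.78 Å (bond order 0.54) and N1-N6 at 2.20 Å (bond order 0.30). The 74 steps of its class, computed alike, have a median of 68% for how far the two breaking bonds have come at the saddle point, and eight of ten lie between 67% and 71%; here it is 69% on the mean: this step lies inside that span. Of these steps the half with a reaction energy of +20.4 kcal/mol or under has its saddle points at a median of 68%, the other half at 69%: within a point of each other: in this class the two halves do not part; this step is of the more uphill half. Three classes computed alike, in the order of their median reaction energies, each with that median and with the median of how far the bonds have come at its saddle points: 67 steps of the kind an allylboration of an aldehyde: -36.4 kcal/mol, 38%; 342 steps of the kind a [2+2] cycloaddition of a ketene with a carbonyl compound to a beta-lactone: -30.7 kcal/mol, 34%; this step's own class, 74 steps: +20.4 kcal/mol, 68%. A next step of this step's class has 3 points to allow for around the class's median: eight of ten or more of its steps keep within that.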